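I need two new bonds, and the drawing names them: `O=C1CC[N+:9](=[CH2:3])[N-:7]1.C1CC([CH:6]=[CH2:4])C1>>O=C1CC[N:9]2[CH2:3][CH2:4][C@H:6](C3CCC3)[N:7]12`. C3-C4 forms. N7-C6 forms. I look for a bond to break outright and find none. C3-N9 drops to a single bond, and C4-C6 drops to a single bond.

Now the partners. The left molecule is a five-membered ring with a carbonyl group, two methylene groups and the nitrogens N7 and N9, which are bonded to each other. N9 bears the formal positive charge and holds the methylene carbon C3 by a double bond. N7 bears the formal negative charge. The other partner has one carbon-carbon double bond: C4 is its methylene end, and C6 carries the cyclobutyl group. So C3 joins C4, N7 joins C6, and a second five-membered ring closes through N9.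

The step drawn here, read from left to right, is a 1,3-dipolar cycloaddition of an azomethine imine to an alkene.

I settle the geometry next. The saddle point and the minima on both sides were optimised at B3LYP-D3(BJ)/def2-SVP, and that saddle point has the endo shape. Every other level is a single point on those structures. I have three questions. How high is the barrier at the geometry's own level? What does each other level give for this saddle point? How far does each of those numbers stand from the geometry's own?

Unless the sentence names something else, read every energy as electronic energy at B3LYP-D3(BJ)/def2-SVP in the gas phase and every barrier as measured from the separated molecules.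

The geometry's own level gives a barrier of 3.0 kcal/mol in electronic energy above the separated molecules at B3LYP-D3(BJ)/def2-SVP in the gas phase. I write that down and commit to it as my starting point. Now the single points, family by family. The step then costs a barrier of 13.0 kcal/mol in electronic energy above the separated molecules at B3LYP/6-31G(d)//B3LYP-D3(BJ)/def2-SVP in the gas phase. The same family on its second basis set shows a barrier of 8.0 kcal/mol in electronic energy above the separated molecules at B3LYP-D3(BJ)/def2-TZVP//B3LYP-D3(BJ)/def2-SVP in the gas phase. I turn to the next family and get a barrier of 4.7 kcal/mol in electronic energy above the separated molecules at M06-2X/6-31G(d)//B3LYP-D3(BJ)/def2-SVP in the gas phase. Its second basis set brings a barrier of 6.6 kcal/mol in electronic energy above the separated molecules at M06-2X/6-311+G(d,p)//B3LYP-D3(BJ)/def2-SVP in the gas phase. One family remains, and it gives a barrier of 5.9 kcal/mol in electronic energy above the separated molecules at PBE0-D3(BJ)/def2-TZVP//B3LYP-D3(BJ)/def2-SVP in the gas phase.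

Now the other end of the path. The product side has its own number at each level, and I keep the same order. I begin with a reaction energy of -45.6 kcal/mol in electronic energy between the separate, relaxed molecules of the two sides at B3LYP-D3(BJ)/def2-SVP in the gas phase. The next entry is a reaction energy of -36.8 kcal/mol in electronic energy between the separate, relaxed molecules of the two sides at B3LYP/6-31G(d)//B3LYP-D3(BJ)/def2-SVP in the gas phase. Beside it I put a reaction energy of -36.4 kcal/mol in electronic energy between the separate, relaxed molecules of the two sides at B3LYP-D3(BJ)/def2-TZVP//B3LYP-D3(BJ)/def2-SVP in the gas phase. The next family brings a reaction energy of -51.5 kcal/mol in electronic energy between the separate, relaxed molecules of the two sides at M06-2X/6-31G(d)//B3LYP-D3(BJ)/def2-SVP in the gas phase. Its second basis set brings a reaction energy of -47.1 kcal/mol in electronic energy between the separate, relaxed molecules of the two sides at M06-2X/6-311+G(d,p)//B3LYP-D3(BJ)/def2-SVP in the gas phase. The remaining family gives a reaction energy of -47.0 kcal/mol in electronic energy between the separate, relaxed molecules of the two sides at PBE0-D3(BJ)/def2-TZVP//B3LYP-D3(BJ)/def2-SVP in the gas phase.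

Back to the saddle point and my third question. I set each single point against the geometry's own barrier, one at a time, in the same order as before.

With B3LYP-D3(BJ)/def2-SVP as the reference, B3LYP/6-31G(d)//B3LYP-D3(BJ)/def2-SVP gives a barrier, counted from the separated molecules, that is 10.0 kcal/mol higher, in electronic energy in the gas phase. I take the second basis set of that family: with B3LYP-D3(BJ)/def2-SVP as the reference, B3LYP-D3(BJ)/def2-TZVP//B3LYP-D3(BJ)/def2-SVP gives a barrier, counted from the separated molecules, that is 5.0 kcal/mol higher, in electronic energy in the gas phase. On to the next family: with B3LYP-D3(BJ)/def2-SVP as the reference, M06-2X/6-31G(d)//B3LYP-D3(BJ)/def2-SVP gives a barrier, counted from the separated molecules, that is 1.7 kcal/mol higher, in electronic energy in the gas phase. Then its second basis set: with B3LYP-D3(BJ)/def2-SVP as the reference, M06-2X/6-311+G(d,p)//B3LYP-D3(BJ)/def2-SVP gives a barrier, counted from the separated molecules, that is 3.6 kcal/mol higher, in electronic energy in the gas phase. One entry remains: with B3LYP-D3(BJ)/def2-SVP as the reference, PBE0-D3(BJ)/def2-TZVP//B3LYP-D3(BJ)/def2-SVP gives a barrier, counted from the separated molecules, that is 2.9 kcal/mol higher, in electronic energy in the gas phase.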